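How close can a reader get to the barrier and the key bond lengths of this step from the drawn structures alone?

That is a good thing to ask, and the fair way to answer it is to walk through the step as a reader of the structures would. The forecaster could see the drawn molecules and the list of bonds that change, but it saw no computed number of any kind. Here is what it had in front of it: `C1CCCCC1NC([C@](C)(CCCCn1cnc2c1NC=NC[C@@H]2O)[C@@]([O-:8])([NH2+:10]CCC)OC)=O.[nH:9]1[c:6](cccc1)=[O:3]>>c12[C@H](CN=CNc2n(cn1)CCCC[C@@](C(NC1CCCCC1)=O)([C@]([OH:8])(OC)[NH:10]CCC)C)O.[OH:3][c:6]1cccc[n:9]1`.

Read the drawing with me. The substrate carries a positive charge on N10 and a negative charge on O8, and both atoms are bonded to the same carbon. In the pyridone, N9 bears H9 and C6 bears O3 as a carbonyl oxygen. Two bonds form, O8-H9 and H10-O3, and two break, N10-H10 and N9-H9. What happens here is a proton relay through 2-pyridone that turns a zwitterionic tetrahedral adduct into the neutral form.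

Now follow the forecaster's thinking. The forecaster reasoned that the separated charges would be very costly in the gas phase. It expected the substrate to lie high in energy, on a steep slope toward the neutral form. The forecaster reasoned that O8 would be far more basic than N9, so H9 should move almost without resistance. It expected H9 to sit mostly on O8 at the saddle point, with a bond only somewhat longer than a normal hydroxyl bond. The forecaster judged O3 a modest base compared with N10. It pictured N10-H10 as stretched but unbroken at the saddle point, since O3 should be pulling on it. It thought the step early in overall energy terms. The forecaster reasoned that the barrier should be low. The substrate should need only slight motion of light atoms, and the cyclic arrangement of the partners should be in place.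

Keep those thoughts in mind as we open the calculation. The neural network potential OrbMol v2 produced the energies and geometries. Barriers count from the minimum on the reactant side, as gas-phase electronic energy; at the start of the path the molecules lie together as one complex.

Begin with the height of the step. The calculation arrives at a barrier of 6.5 kcal/mol. The blind guess of 3.0 kcal/mol for the barrier turned out 3.5 kcal/mol too low. Next comes a reaction energy that comes to 2.0 kcal/mol between the two end minima, with the products still together as one complex. At this level the step is slightly uphill between those minima, so the guess of a steep slope down toward the neutral form did not hold. The barrier counts from a single conformer and arrangement of the partners, and a lower one is not ruled out.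

Now look at the proton H9. In the reactants it sits on N9, with an N9-H9 distance of 1.05 Å at the reactant end of the path, and the saddle point has N9-H9 at 1.56 Å at the saddle point. On the oxygen that receives it, the product has O8-H9 measuring 0.99 Å at the end of the path, and the transition state has an O8-H9 distance of 1.04 Å at the transition state. The guess of 1.10 Å for O8-H9 was 0.06 Å too long.

The other oxygen comes next. The product has an H10-O3 separation of 1.00 Å at the product end of the path. Across the relay at the transition state, H10-O3 at the transition state, 1.33 Å, is longer than O8-H9, 1.04 Å, and on the nitrogen side, N10-H10 in the transition state, 1.19 Å, is shorter than N9-H9, 1.56 Å.

Lengths are one measure, and bond orders are another. GFN2-xTB supplied the Wiberg bond orders. Around H9, the saddle point has O8-H9 with a bond order of 0.68 in the transition state and N9-H9 with a bond order of 0.17. Around H10, the same structure has H10-O3 with a bond order of 0.32 and N10-H10 with a bond order of 0.55. In the ring, the calculation yields O3-C6 with a bond order of 1.31.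

That leaves the proton H10 on its nitrogen. The reactants show an N10-H10 separation of 1.04 Å at the start of the path, and the transition state shows an N10-H10 separation of 1.19 Å in the transition structure. The forecast of 1.20 Å for N10-H10 turned out 0.01 Å too long. The potential imitates ωB97M-V/def2-TZVPD. To agree with DFT on like steps, the energy of the saddle point was lowered by three tenths of a kcal/mol. Zero-point energy is missing from the electronic energies, while a hydrogen moves in this step. A hydrogen bond that is not drawn joins a hydrogen on nitrogen of the substrate to O8 at the start. A hydrogen bond that is not drawn joins a hydrogen on nitrogen of the substrate to a carbonyl oxygen of the substrate at the start and at the transition state.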